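`FC(F)(F)c1cccc([N:1]=[N+:6]=[N-:7])c1.C[C:8]#[C:2]Br>>C[c:8]1[n:7][n:6][n:1](-c2cccc(C(F)(F)F)c2)[c:2]1Br`

`CC(C)(C)[N:1]=[N+:6]=[N-:7].C[C:8]#[C:2]Br>>CC(C)(C)[n:1]1[n:6][n:7][c:8](C)[c:2]1Br`

Read from left to right, both reactions drawn here are of one class: each is a 1,3-dipolar cycloaddition of an azide to an alkyne.

One thing differs between the two drawings: the group on N1. In the 3-(trifluoromethyl)phenyl member, N1 carries a benzene ring, and that ring has a trifluoromethyl group at the meta position, two ring bonds along from the carbon joined to N1. In the tert-butyl member, N1 carries a tert-butyl group, whose central carbon holds three methyl groups and is bonded straight to N1. In both members, then, the changed group stands directly on an atom that gains a bond.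

The rest of the drawing is common to both reactions. Each azide is a chain of three nitrogens, N1, N6 and N7, with a formal plus charge on N6 and a formal minus charge on N7. The partner is bromopropyne, an alkyne with a triple bond between C2 and C8, bromine on C2 and a methyl group on C8.

Two new bonds form: N1-C2 and N7-C8. No bond breaks as drawn. The three nitrogens stay linked in a chain, and C2-C8, a triple bond in the alkyne, becomes a ring bond in the product. Each product is a triazole, a five-membered ring of N1, N6, N7, C8 and C2. Bromine stands on C2, the ring neighbour of N1, and the methyl group stands on C8, the ring neighbour of N7.

The numbers compared are barriers at B3LYP-D3(BJ)/def2-SVP in the gas phase; each structure is optimised at B3LYP-D3(BJ)/def2-SVP, and the harmonic frequencies are computed on it at the same level; either member's barrier starts from the separated molecules; which barrier is the lower is said only for gaps over 1.0 kcal/mol; a zero-point-corrected energy holds the electronic energy and the zero-point energy of the harmonic vibrations.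

In electronic energy one finds a barrier of 15.3 kcal/mol for the 3-(trifluoromethyl)phenyl member and of 16.3 kcal/mol for the tert-butyl member: 1.0 kcal/mol apart, and so too close to call.

In the zero-point-corrected energy the calculation gives 15.9 kcal/mol for the 3-(trifluoromethyl)phenyl member and 17.0 kcal/mol for the tert-butyl member: the 3-(trifluoromethyl)phenyl member has the lower barrier, by 1.1 kcal/mol.

With the change of the kind of energy the 3-(trifluoromethyl)phenyl member's barrier moves by +0.6 kcal/mol and the tert-butyl member's by +0.7 kcal/mol; the gap, the tert-butyl member's barrier less the 3-(trifluoromethyl)phenyl member's, goes from +1.0 kcal/mol to +1.1 kcal/mol: a move of 0.1 kcal/mol.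

Over 420 counted pairs, made of 327 reactions of this class, a gap moves by 0.1 kcal/mol in the median where a barrier moves by 0.7 kcal/mol (sizes alone), and by 0.2 kcal/mol or less in eight pairs of ten; where the gap is called in electronic energy, in 226 pairs, the order holds in the zero-point-corrected energy in 208, turns in none and is too close to call in 18; this pair is one of those counted.

As for a further pair of this class, what the gap is in electronic energy serves as the estimate in the zero-point-corrected energy, and eight of ten stay within 0.2 kcal/mol of that; against a gap's 0.1 kcal/mol, a barrier's own median move is 0.7 kcal/mol: twice as much or more; these numbers leave aside how near the harmonic treatment comes to the truth.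

For this pair the gap's move is 0.1 kcal/mol: within the 0.2 kcal/mol that covers eight cases of ten; and an order that cannot be called in electronic energy is called in the zero-point-corrected energy: the lower barrier is the 3-(trifluoromethyl)phenyl member's.

How often such an estimate holds was counted on some computed cases of the class; for further cases it may hold less often.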